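I start with what the forecaster could see: the two drawn structures, the list of bonds that change, and the questions asked. It could see no energy, no length and no charge from the calculation. I put myself in the same seat and read the drawing.

The reaction is `Oc1c[cH:8][nH:5]n1>>OC1=N[NH2+:5][C-:8]=C1`. The reactant `Oc1c[cH:8][nH:5]n1` is a five-membered ring with two adjacent nitrogen atoms and a hydroxy group on a ring carbon. C8 is a ring carbon and carries H8. N5 is the ring nitrogen next to it and already carries a hydrogen of its own. In the product `OC1=N[NH2+:5][C-:8]=C1` the atom N5 holds two hydrogens and a formal positive charge. C8 holds none and has a formal negative charge. I note the bonds. C8-H8 breaks. N5-H8 forms. C8 and N5 are direct neighbours, so H8 crosses a single ring edge, and the reacting atoms make a ring of three.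

Now the forecast. The forecaster reasoned that H8 would have to leave a strong, directional bond to carbon. It reasoned that the new bond to nitrogen could only form at a very acute angle, so the overlap at the saddle point should be poor. The forecaster thought the product would cost a great deal of energy, since charge would be separated onto two adjacent ring atoms. It expected the hydroxy group and the second ring nitrogen to give the carbanion only limited help. The forecaster concluded that the barrier would be high. It expected a transition state on the product side, with the bond to carbon considerably stretched and the bond to nitrogen already fairly short.

I turn to the geometry. The breaking bond starts from C8-H8 at 1.09 Å at the reactant end of the path. The new bond ends as N5-H8 at 1.03 Å at the product end of the path. Between these ends, the calculation gives N5-H8 at 1.21 Å and C8-H8 at 1.40 Å at the transition state. The saddle point has a single imaginary frequency of 1492i cm-1. I ask which stretch carries that mode, and of the stretching of the two forming and breaking bonds in the imaginary mode, C8-H8 makes up 52%.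

How far along are the bonds? A convention comes in here: charges are IAO charges and bond orders are Wiberg bond orders in the IAO basis, at B3LYP-D3(BJ)/def2-SVP. The calculation gives a bond order of 0.49 for N5-H8 at the transition state and a bond order of 0.37 for C8-H8. By that count, the two forming and breaking bonds have made 59% of their change in bond order on average. As for the two bonds against each other, at the transition state, C8-H8 and N5-H8 are about equally far along. As for the course of the path, the path has a single stage.

I look at the charges next. The carbon goes from C8 with a charge of -0.08 e at the reactant end of the path to C8 with a charge of -0.28 e at the transition state. The migrating hydrogen goes from H8 with a charge of 0.15 e at the reactant end of the path to H8 with a charge of 0.27 e at the transition state.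

Now I need energies, and I fix the convention once: energies are given in electronic energy at ωB97M-V/def2-TZVP//B3LYP-D3(BJ)/def2-SVP in the gas phase, unless something else is named, and a barrier is counted from the minimum at the reactant end of the path. The calculation gives an 84.2 kcal/mol barrier in electronic energy above the minimum at the reactant end of the path at ωB97M-V/def2-TZVP//B3LYP-D3(BJ)/def2-SVP in the gas phase. Across the whole step it gives a reaction energy of 64.1 kcal/mol in electronic energy between the minima at the two ends of the path at ωB97M-V/def2-TZVP//B3LYP-D3(BJ)/def2-SVP in the gas phase.

I go through the guesses one at a time. On the breaking bond: the blind forecast of 1.40 Å for C8-H8 at the transition state came out exactly right, which counts as a hit. On the forming bond: the forecast of 1.26 Å for N5-H8 came out 0.05 Å too long, which counts as a hit. On the place of the saddle point along the path: the blind forecast that the transition state would be late does not hold: the transition state is central. On the height of the climb: the blind forecast of 68.0 kcal/mol for the barrier in electronic energy above the minimum at the reactant end of the path at ωB97M-V/def2-TZVP//B3LYP-D3(BJ)/def2-SVP in the gas phase came out 16.2 kcal/mol too low.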